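Here is the problem as it is set. Take the step `C[C:8](=O)[CH2:1][C:4](O)=[C:6]=O>>C[C:8](=O)[C:6](=O)[C:4](O)=[CH2:1]`, in which one molecule turns into one molecule. How high is the barrier, and what is the reaction energy? The convention for the answer: what follows is electronic energy at B3LYP-D3/TZVP in the gas phase wherever nothing else is named, with each barrier counted from the reactant as the data set optimised it on its own. The RGD1 data set gives the energies, at B3LYP-D3/TZVP; ours, on the set's geometries, are the bond orders and charges, at B3LYP-D3(BJ)/def2-SVP; the set assigned the saddle point to this reaction with a trained classifier, and it reports no path followed from it at a DFT level. The data set lists this step in the opposite direction: the side told here as the reactant is the one that it lists as the product, and the barrier told here is counted from the data set's own energies of the saddle point and of that side.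

Now the solution, and you begin with the drawings alone. In the reactant `C[C:8](=O)[CH2:1][C:4](O)=[C:6]=O` the acetyl carbon C8 is bonded to the methylene carbon C1. C1 is bonded to C4, which bears the hydroxyl group. C4 is drawn with a double bond to C6, and C6 is drawn with a double bond to oxygen. In the product `C[C:8](=O)[C:6](=O)[C:4](O)=[CH2:1]` the acetyl carbon is bonded to C6, and C1 is a terminal methylene carbon drawn with a double bond to C4.

Which bonds change? You can list four. C8-C1 breaks. C6-C8 forms. C6-C4 drops to a single bond. C4-C1 rises to a double bond. The acetyl group changes its place from one end of a chain of three carbons to the other end.

What kind of transition state goes with that? Count the reacting atoms: C8, C1, C4 and C6. They form a ring of four atoms.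

How high should the climb be? The forecaster reasoned that an acyl group should migrate more easily than a saturated carbon, because its carbonyl oxygen and pi system could help the bridging carbon. The forecaster thought that C6 would be eager to accept a new bond. It reasoned that the hydroxyl group on C4 would push electron density into the three-carbon frame, so that C1 would become a better terminus to leave. The forecaster judged the four-membered arrangement to be geometrically tight, so it expected a cost that would stay below that of an alkyl shift.

For this case the calculation gives a barrier of 61.1 kcal/mol in electronic energy at B3LYP-D3/TZVP in the gas phase (above the reactant as the data set optimised it on its own). On the height of the climb: the blind forecast of 33.0 kcal/mol for the barrier in electronic energy at B3LYP-D3/TZVP in the gas phase (above the reactant as the data set optimised it on its own) came out 28.1 kcal/mol too low.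

What about the two sides? Between reactant and product the calculation gives a reaction energy in electronic energy at B3LYP-D3/TZVP in the gas phase (between the molecules of the two sides, each as the data set optimised it on its own) that comes to -6.6 kcal/mol. For the way back it gives a reverse barrier of 67.7 kcal/mol in electronic energy at B3LYP-D3/TZVP in the gas phase (above the product as the data set optimised it on its own).

Now the geometry at the saddle point. The forecaster assumed a high-energy reactant and a conjugated product, so it expected the transition state to lean toward the reactant side. The breaking bond should then be only moderately stretched, and the forecaster expected the forming bond to be a little longer than the breaking one.

The saddle point of the calculation shows 2.14 Å for C8-C1 and 2.07 Å for C6-C8 at the transition state. The guess that the forming bond would be longer than the breaking one did not hold. On the breaking bond: the forecast of 2.05 Å for C8-C1 came out 0.09 Å too short, which counts as a hit. On the forming bond: the forecast of 2.15 Å for C6-C8 came out 0.08 Å too long, which counts as a hit.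

How far has each bond changed in this one picture? You need a definition to begin with: the charges are IAO charges and the bond orders are of Wiberg's kind, in the IAO basis, at B3LYP-D3(BJ)/def2-SVP on the data set's geometries. The acetyl carbon is tied to both ends of the chain, with a C8-C1 bond order of 0.41 at the transition state and a C6-C8 bond order of 0.34. On each bond's share of its change: C8-C1 stands at 57% of its change in bond order, and C6-C8 stands at 36% of its change in bond order. On the two as a pair: on average the two forming and breaking bonds stand at 47% of their change in bond order. Where does that place the saddle point? This is a central transition state.

And the two bonds of the chain itself? There the calculation gives a C6-C4 bond order of 1.35 at the transition state and a C4-C1 bond order of 1.26.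

Where does the charge sit in the ring? The calculation puts 0.32 e on C8, 0.28 e on C6 and -0.35 e on C1.

In short: a barrier of 61.1 kcal/mol in electronic energy at B3LYP-D3/TZVP in the gas phase (above the reactant as the data set optimised it on its own); a reaction energy of -6.6 kcal/mol in electronic energy at B3LYP-D3/TZVP in the gas phase (between the molecules of the two sides, each as the data set optimised it on its own).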